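`CCOC(=O)/[CH:8]=[CH:3]/[CH2:1][O:4][C:7](OC)=[CH2:5]`

Let us start with the bonds. C5-C8 forms and O4-C1 breaks, and these are the only two bonds that are made or cut in this step. Around them the drawn structures shuffle their double bonds. C7-O4 rises to a double bond and C1-C3 rises to a double bond. C5-C7 drops to a single bond and C3-C8 drops to a single bond. We write the reactant as `CCOC(=O)/[CH:8]=[CH:3]/[CH2:1][O:4][C:7](OC)=[CH2:5]` and the product as `CCOC(=O)[C@@H:8]([CH2:5][C:7](OC)=[O:4])[CH:3]=[CH2:1]`. C7 carries a methoxy group and the methylene end C5, and it is tied through O4 to C1. C8 carries the ethyl ester group. At the saddle point the reacting atoms form a ring of six atoms, and the optimised structure there is a chair, with the carbonyl group of the ethyl ester s-cis to the reacting C3-C8 double bond.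

Now we need an energy, and with it a convention: the level is B3LYP-D3(BJ)/def2-SVP in the gas phase and the energies are given in electronic energy, unless something else is named; a barrier is counted from the reactant at its lowest located minimum. How high is the barrier, and what does the step give back? The optimisation puts the saddle point at a barrier of 20.5 kcal/mol in electronic energy above the reactant at its lowest located minimum at B3LYP-D3(BJ)/def2-SVP in the gas phase. For the two sides of the arrow we write down a -32.5 kcal/mol reaction energy in electronic energy between the separate, relaxed molecules of the two sides at B3LYP-D3(BJ)/def2-SVP in the gas phase.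

What do the other levels say when we hand them the same set of optimised structures, saddle point and minima alike? We take them one by one. The single points of the next level yield a barrier of 25.8 kcal/mol in electronic energy above the reactant at its lowest located minimum at M06-2X/6-311+G(d,p)//B3LYP-D3(BJ)/def2-SVP in the gas phase. As for the shift, set against B3LYP-D3(BJ)/def2-SVP, M06-2X/6-311+G(d,p)//B3LYP-D3(BJ)/def2-SVP raises the barrier, counted from the reactant at its lowest located minimum, by 5.3 kcal/mol, both in electronic energy in the gas phase. Its value for the whole step is a -33.3 kcal/mol reaction energy in electronic energy between the separate, relaxed molecules of the two sides at M06-2X/6-311+G(d,p)//B3LYP-D3(BJ)/def2-SVP in the gas phase.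

Then the remaining level. Here we note a barrier of 24.9 kcal/mol in electronic energy above the reactant at its lowest located minimum at ωB97X-D/6-311+G(d,p)//B3LYP-D3(BJ)/def2-SVP in the gas phase. For the step as a whole it comes with a -35.9 kcal/mol reaction energy in electronic energy between the separate, relaxed molecules of the two sides at ωB97X-D/6-311+G(d,p)//B3LYP-D3(BJ)/def2-SVP in the gas phase. And for the barrier, set against B3LYP-D3(BJ)/def2-SVP, ωB97X-D/6-311+G(d,p)//B3LYP-D3(BJ)/def2-SVP raises the barrier, counted from the reactant at its lowest located minimum, by 4.4 kcal/mol, both in electronic energy in the gas phase.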